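Student: When somebody quotes a barrier for this rearrangement, how does the number depend on the level at which it was obtained?

Tutor: Start with the ring of atoms in which the bonds change. Follow the chain in `CC(C)/[CH:1]=[CH:9]/[O:8][CH2:5]/[CH:6]=[CH:4]/C`: C1, C9, O8, C5, C6 and C4 stand in a row, with C1 carrying the isopropyl group and C4 a methyl group. The two ends of that row, C1 and C4, are not bonded in the reactant. In the product `CC(C)[C@H:1]([C@@H:4](C)[CH:6]=[CH2:5])[CH:9]=[O:8]` they are. Read bond by bond, C1-C4 forms and O8-C5 breaks. C9-O8 rises to a double bond, which gives the aldehyde group, and C5-C6 rises to a double bond, which gives the terminal vinyl group. C1-C9 drops to a single bond, and C6-C4 drops to a single bond. At the saddle point the reacting atoms form a ring of six atoms, in the chair shape.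

The geometries, those of the saddle point and of the minima on both sides, were optimised at B3LYP-D3(BJ)/def2-SVP; every other level is a single point on them. Before any energy, the convention: barriers are counted from the reactant at its lowest located minimum; unless something else is named they are given in electronic energy, in the gas phase, at B3LYP-D3(BJ)/def2-SVP.

What does each change of level do to the barrier? Take the levels one after another, beginning with the one that keeps the name of the functional and takes another basis set. In electronic energy in the gas phase, the change from B3LYP-D3(BJ)/def2-SVP to B3LYP-D3(BJ)/6-31G(d)//B3LYP-D3(BJ)/def2-SVP lowers the barrier, counted from the reactant at its lowest located minimum, by 1.8 kcal/mol. Next comes another functional with the geometry's own basis set: in electronic energy in the gas phase, the change from B3LYP-D3(BJ)/def2-SVP to PBE0-D3(BJ)/def2-SVP//B3LYP-D3(BJ)/def2-SVP raises the barrier, counted from the reactant at its lowest located minimum, by 3.4 kcal/mol. For the same functional with its second basis set, in electronic energy in the gas phase, the change from B3LYP-D3(BJ)/def2-SVP to PBE0-D3(BJ)/def2-TZVP//B3LYP-D3(BJ)/def2-SVP raises the barrier, counted from the reactant at its lowest located minimum, by 1.9 kcal/mol. Two range-separated levels remain. In electronic energy in the gas phase, the change from B3LYP-D3(BJ)/def2-SVP to ωB97M-V/def2-TZVP//B3LYP-D3(BJ)/def2-SVP raises the barrier, counted from the reactant at its lowest located minimum, by 5.6 kcal/mol. In electronic energy in the gas phase, the change from B3LYP-D3(BJ)/def2-SVP to ωB97X-D/6-311+G(d,p)//B3LYP-D3(BJ)/def2-SVP raises the barrier, counted from the reactant at its lowest located minimum, by 4.1 kcal/mol.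

How high, then, does the saddle point stand at each of these levels? In the same order, on the geometries optimised at B3LYP-D3(BJ)/def2-SVP, the saddle point's and those of the minima on both sides, the barrier in electronic energy above the reactant at its lowest located minimum in the gas phase comes to 27.8 kcal/mol at B3LYP-D3(BJ)/def2-SVP, 26.0 kcal/mol at B3LYP-D3(BJ)/6-31G(d), 31.2 kcal/mol at PBE0-D3(BJ)/def2-SVP, 29.8 kcal/mol at PBE0-D3(BJ)/def2-TZVP, 33.5 kcal/mol at ωB97M-V/def2-TZVP and 31.9 kcal/mol at ωB97X-D/6-311+G(d,p).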